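In `COC(=O)[c:8]1oc(=O)[cH:3][cH:7][cH:5]1.C[C:2]#[CH:1]>>COC(=O)[C@:8]12OC(=O)[C@H:3]([CH:7]=[CH:5]1)[CH:1]=[C:2]2C`, the groups at the reacting atoms can be read directly from the structures as drawn: C8 of the pyrone ring bears a methyl ester group and the ring oxygen, C3 stands next to the lactone carbonyl and carries one hydrogen, C2 of the alkyne bears a methyl group, and C1 carries one hydrogen. As drawn, from left to right, this step is a Diels-Alder reaction of a 2-pyrone with an alkyne. The pyrone, `COC(=O)[c:8]1[cH:5][cH:7][cH:3]c(=O)o1`, is a six-membered unsaturated lactone: its ring runs from C8 through the ring oxygen and the carbonyl carbon to C3, then through C7 and C5 back to C8. C7 and C5 each carry one hydrogen. Written with localised bonds, this ring has double bonds at C3-C7 and C5-C8 and a single bond at C7-C5. These four carbons form a diene with C3 and C8 as its ends. The alkyne, `[CH:1]#[C:2]C`, is propyne, with its triple bond between C1 and C2. Two bonds form and none breaks. C3-C1 forms between the lactone-side end of the diene and the hydrogen-bearing alkyne carbon, and C8-C2 forms between the ester-bearing end of the diene and the methyl-bearing alkyne carbon. C3-C7 and C5-C8 each drop to a single bond, C7-C5 rises to a double bond, and C1-C2 drops to a double bond. The product, `COC(=O)[C@:8]12[CH:5]=[CH:7][C@H:3]([CH:1]=[C:2]1C)C(=O)O2`, has a new bicyclic frame with C3 and C8 as bridgeheads, joined by three bridges of two atoms each: the lactone unit, C7 and C5, and C1 and C2. C8 now bears the ester group, the ring oxygen, C5 and C2, and C3 bears its hydrogen, the carbonyl carbon, C7 and C1. Barriers from the separated molecules, in electronic energy, in the gas phase, on geometries optimised at B3LYP-D3(BJ)/def2-SVP. From B3LYP-D3(BJ)/def2-SVP to B3LYP-D3(BJ)/def2-TZVP this step's barrier goes from 18.3 kcal/mol to 22.2 kcal/mol: by +3.9 kcal/mol. The 163 steps of its class computed alike show +3.7 kcal/mol in the median for that change, eight of ten between +2.9 kcal/mol and +4.6 kcal/mol: this step lies inside that span. For a next step of this class computed alike: add the class's median to the barrier at B3LYP-D3(BJ)/def2-SVP and allow for 0.9 kcal/mol: in eight of ten or more of these steps the sum lay that near the barrier at B3LYP-D3(BJ)/def2-TZVP. This step's own sum, 22.0 kcal/mol, misses its barrier at B3LYP-D3(BJ)/def2-TZVP by 0.2 kcal/mol: within the allowance; taken as it is, the barrier at B3LYP-D3(BJ)/def2-SVP misses that at B3LYP-D3(BJ)/def2-TZVP by 3.9 kcal/mol; this step is itself among the 163 steps counted.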